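`Br[C:7]#[N+:5][O-:1].FC(F)(F)/[N:2]=[CH:3]/c1ccccc1`

Reading the drawing as a synthetic chemist, I start with what hangs on the atoms that react. One molecule carries a bromine on its carbon C7, and that carbon is bonded to N5, which in turn holds O1. The other molecule has a trifluoromethyl group on its nitrogen N2, and a phenyl ring and one hydrogen on its carbon C3. The reaction as drawn is `Br[C:7]#[N+:5][O-:1].FC(F)(F)/[N:2]=[CH:3]/c1ccccc1>>FC(F)(F)[N:2]1[C:7](Br)=[N:5][O:1][C@H:3]1c1ccccc1`. As drawn, from left to right, this step is a 1,3-dipolar cycloaddition of a nitrile oxide to an imine.

On the left stand two separate molecules. In the nitrile oxide, C7 is triple-bonded to N5 and N5 is single-bonded to O1, with a formal plus charge on N5 and a formal minus charge on O1. In the imine, N2 and C3 are joined by a double bond. On the right stands one neutral molecule with no formal charges, built on a five-membered ring of N2, C7, N5, O1 and C3.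

Two bonds form: C7-N2 and O1-C3. N2-C3 drops to a single bond. C7-N5 is drawn triple on the left and double on the right. No link between two atoms is gone from the drawing. In the product, N2 has three single bonds, to the trifluoromethyl group, to C7 and to C3. C3 bears its hydrogen, its phenyl ring, N2 and O1, and is drawn as a stereocentre of one defined hand.

Both levels are run on one set of geometries, from B3LYP-D3(BJ)/def2-SVP; reaction energies are differences between the separate, relaxed molecules of the two sides; the comparison is of electronic energies in the gas phase. This step's reaction energy is -38.8 kcal/mol at M06-2X/def2-TZVP and -42.7 kcal/mol at ωB97M-V/def2-TZVP; the shift is -3.9 kcal/mol. Within the class, over 74 counted steps, the median shift is -2.8 kcal/mol and eight of ten fall between -3.5 kcal/mol and -1.8 kcal/mol; this step is among those counted and lies under that span. Given a further step of the class, the class's rule gives its reaction energy at ωB97M-V/def2-TZVP as the one at M06-2X/def2-TZVP less 2.8 kcal/mol, give or take 1.0 kcal/mol, as far as that span reaches from the median; the margin is on the shift between the two levels alone, not on how accurate either level is. This step by the rule: -38.8 kcal/mol less 2.8 kcal/mol comes to -41.6 kcal/mol; the value computed at ωB97M-V/def2-TZVP is -42.7 kcal/mol; 1.1 kcal/mol apart, outside the margin.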